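`C/[N:2]=[C:9](c1ccncc1)/[CH:8]=[C:4](/C)[O:6][C:5](C)=O`

Two bonds are at stake on our board, N2-C5 and O6-C5, and here is the reaction that holds them: `C/[N:2]=[C:9](c1ccncc1)/[CH:8]=[C:4](/C)[O:6][C:5](C)=O>>C[N:2](/[C:9](c1ccncc1)=[CH:8]\[C:4](C)=[O:6])[C:5](C)=O`. N2-C5 forms and O6-C5 breaks. On the left, the acetyl group is bonded through its carbon C5 to O6; on the right, that same carbon is bonded to N2. Now we read along the chain from N2 through C9 and C8 to C4 and O6. C9-C8 rises to a double bond, and so does C4-O6. N2-C9 drops to a single bond, and so does C8-C4. N2 keeps its methyl group, C9 its pyridine ring and C4 its methyl group. As drawn, from left to right, this step is a 1,5-shift of an acyl group from oxygen to nitrogen.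

We locate the saddle point and the minima on both sides at B3LYP-D3(BJ)/def2-SVP, in the gas phase. How high is the barrier at that level? What energy lies between the two sides? And what do other levels give on those same structures? One convention comes before any energy: barriers are counted from the reactant at its lowest located minimum; unless something else is named they are given in electronic energy, in the gas phase, at B3LYP-D3(BJ)/def2-SVP.

The calculation puts the step at a barrier in electronic energy above the reactant at its lowest located minimum at B3LYP-D3(BJ)/def2-SVP in the gas phase that comes to 9.0 kcal/mol. For the overall step we write down a reaction energy of -11.0 kcal/mol in electronic energy between the separate, relaxed molecules of the two sides at B3LYP-D3(BJ)/def2-SVP in the gas phase.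

Now we leave the structures as they are. We begin with the same functional in another basis set, which gives a barrier in electronic energy above the reactant at its lowest located minimum at B3LYP-D3(BJ)/6-31G(d)//B3LYP-D3(BJ)/def2-SVP in the gas phase that comes to 10.5 kcal/mol. The overall step there stands at a reaction energy of -9.4 kcal/mol in electronic energy between the separate, relaxed molecules of the two sides at B3LYP-D3(BJ)/6-31G(d)//B3LYP-D3(BJ)/def2-SVP in the gas phase. In electronic energy in the gas phase, the change from B3LYP-D3(BJ)/def2-SVP to B3LYP-D3(BJ)/6-31G(d)//B3LYP-D3(BJ)/def2-SVP raises the barrier, counted from the reactant at its lowest located minimum, by 1.5 kcal/mol.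

Two other functionals remain, and both come in the same basis set. One of them gives a barrier in electronic energy above the reactant at its lowest located minimum at M06-2X/def2-TZVP//B3LYP-D3(BJ)/def2-SVP in the gas phase that comes to 11.4 kcal/mol. Its overall step stands at a reaction energy of -8.3 kcal/mol in electronic energy between the separate, relaxed molecules of the two sides at M06-2X/def2-TZVP//B3LYP-D3(BJ)/def2-SVP in the gas phase. In electronic energy in the gas phase, the change from B3LYP-D3(BJ)/def2-SVP to M06-2X/def2-TZVP//B3LYP-D3(BJ)/def2-SVP raises the barrier, counted from the reactant at its lowest located minimum, by 2.4 kcal/mol.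

The other gives a barrier in electronic energy above the reactant at its lowest located minimum at ωB97M-V/def2-TZVP//B3LYP-D3(BJ)/def2-SVP in the gas phase that comes to 10.8 kcal/mol. Its overall step stands at a reaction energy of -8.8 kcal/mol in electronic energy between the separate, relaxed molecules of the two sides at ωB97M-V/def2-TZVP//B3LYP-D3(BJ)/def2-SVP in the gas phase. In electronic energy in the gas phase, the change from B3LYP-D3(BJ)/def2-SVP to ωB97M-V/def2-TZVP//B3LYP-D3(BJ)/def2-SVP raises the barrier, counted from the reactant at its lowest located minimum, by 1.9 kcal/mol.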